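Notes on the groups around the reacting atoms, starting from the step as drawn: `COC(=O)c1ccc(/[N:7]=[CH:4]/[C:8](C(=O)OC)=[N+:6]=[N-:5])cc1>>COC(=O)c1ccc(-[n:7]2[cH:4][c:8](C(=O)OC)[n:6][n:5]2)cc1`. As drawn, from left to right, this step is a ring closure of an alpha-diazoimine to a 1,2,3-triazole. N7 is the imine nitrogen. Besides its double bond to C4, it carries a benzene ring, and that ring has a methyl ester para to N7. C4 is a methine carbon, with one hydrogen, the double bond to N7 and a single bond to C8. C8 is the diazo carbon, and a second methyl ester sits directly on it. The diazo unit continues from C8 to N6 and ends at N5. N6 has the formal plus charge, N5 has the formal minus charge, and N5 carries no other substituent. The one new bond in the drawing is N7-N5, which forms between the imine nitrogen and the end nitrogen of the diazo unit. That closes a five-membered ring made of N7, C4, C8, N6 and N5. Written with localised bonds, the product ring shows three more changes: N7-C4 drops to a single bond, C4-C8 rises to a double bond, and C8-N6 drops to a single bond. N7 ends up with three single-bonded neighbours: C4, N5 and a carbon of the benzene ring. The product drawing has no formal charges. The zero of every barrier is the reactant at its lowest located minimum; barriers are told in electronic energy, at B3LYP-D3(BJ)/def2-SVP; a solvent model enters by single points alone, on the geometries optimised in the gas phase. This step has a barrier of 7.8 kcal/mol in a conductor-like polarizable continuum model of acetonitrile and one of 7.1 kcal/mol in the SMD (solvation model based on density) continuum model of acetonitrile: a change of -0.7 kcal/mol. With 92 steps of this class counted, this change of model moves the barrier by -0.6 kcal/mol in the median; -0.7 kcal/mol to -0.4 kcal/mol covers eight of ten steps; this step is one of the counted; it lies at the lower edge of that span. For a further step that belongs to this class, to get the barrier in the SMD model of acetonitrile, take 0.6 kcal/mol off the one in the conductor-like model of acetonitrile, the margin being 0.2 kcal/mol, the span's greatest distance from the median; the margin tells how well the one model's barrier can stand in for the other's, nothing on either model's accuracy. With this step's own numbers the rule reads 7.8 kcal/mol less 0.6 kcal/mol, or 7.2 kcal/mol; computed in the SMD model of acetonitrile, the barrier is 7.1 kcal/mol, and that leaves 0.1 kcal/mol, inside the margin; without the 0.6 kcal/mol of the rule the gap is 0.7 kcal/mol.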